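`Br/[CH:4]=[CH:8]/[CH:1]=[CH2:5].O=C1C=C(F)C(=O)[CH:7]=[CH:3]1`

Two new bonds have to be made: C5-C7 forms and C4-C3 forms. Nothing is broken outright. In the diene `Br/[CH:4]=[CH:8]/[CH:1]=[CH2:5]` C5-C1 drops to a single bond and C8-C4 drops to a single bond, while C1-C8 rises to a double bond. In the quinone `O=C1C=C(F)C(=O)[CH:7]=[CH:3]1` C7-C3 drops to a single bond.

Which carbons carry what? C4 bears the bromine and C5 is the methylene end of the diene. C7 and C3 are the two ring carbons of the quinone that stand on the side away from the fluorine. The product `O=C1C=C(F)C(=O)[C@@H:7]2[CH2:5][CH:1]=[CH:8][C@@H:4](Br)[C@H:3]12` holds a new ring of six carbons joined to the old one along C7-C3.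

What does the saddle point look like? Its reacting atoms form a ring of six, and its shape is exo.

How high is the barrier, and from where is it counted? For everything that comes now, barriers are counted from the separated molecules; unless something else is named they are given in electronic energy, in the gas phase, at B3LYP-D3(BJ)/def2-SVP. The optimised structures at the geometry's own level lead to a barrier in electronic energy above the separated molecules at B3LYP-D3(BJ)/def2-SVP in the gas phase that comes to 10.5 kcal/mol. The product side comes with a -45.4 kcal/mol reaction energy in electronic energy between the separate, relaxed molecules of the two sides at B3LYP-D3(BJ)/def2-SVP in the gas phase.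

What do the other levels say of the same step? The one closest in name comes next, and the single points there yield a barrier in electronic energy above the separated molecules at B3LYP/6-31G(d)//B3LYP-D3(BJ)/def2-SVP in the gas phase that comes to 22.5 kcal/mol. Against the starting value, in electronic energy in the gas phase, the change from B3LYP-D3(BJ)/def2-SVP to B3LYP/6-31G(d)//B3LYP-D3(BJ)/def2-SVP raises the barrier, counted from the separated molecules, by 12.1 kcal/mol. The reaction itself has a -33.9 kcal/mol reaction energy in electronic energy between the separate, relaxed molecules of the two sides at B3LYP/6-31G(d)//B3LYP-D3(BJ)/def2-SVP in the gas phase.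

What of the two levels with the triple-zeta basis set? One of them has a barrier in electronic energy above the separated molecules at M06-2X/def2-TZVP//B3LYP-D3(BJ)/def2-SVP in the gas phase that comes to 16.7 kcal/mol, and in electronic energy in the gas phase, the change from B3LYP-D3(BJ)/def2-SVP to M06-2X/def2-TZVP//B3LYP-D3(BJ)/def2-SVP raises the barrier, counted from the separated molecules, by 6.3 kcal/mol. Beside this stands a -43.7 kcal/mol reaction energy in electronic energy between the separate, relaxed molecules of the two sides at M06-2X/def2-TZVP//B3LYP-D3(BJ)/def2-SVP in the gas phase.

And the remaining level? It comes with a -46.7 kcal/mol reaction energy in electronic energy between the separate, relaxed molecules of the two sides at ωB97M-V/def2-TZVP//B3LYP-D3(BJ)/def2-SVP in the gas phase. For the climb to the saddle point the result is a barrier in electronic energy above the separated molecules at ωB97M-V/def2-TZVP//B3LYP-D3(BJ)/def2-SVP in the gas phase that comes to 17.6 kcal/mol. Set against the geometry's own level, in electronic energy in the gas phase, the change from B3LYP-D3(BJ)/def2-SVP to ωB97M-V/def2-TZVP//B3LYP-D3(BJ)/def2-SVP raises the barrier, counted from the separated molecules, by 7.2 kcal/mol.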